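`CC(=O)[N-:8]/[N+:6](C)=[N:9]/C.C[CH:1]=[CH2:5]>>CC(=O)[N:8]1[N:6](C)[N:9](C)[C@H:1](C)[CH2:5]1`

`CC(=O)[N-:8]/[N+:6](C)=[N:9]/C.COC(=O)[CH:1]=[CH2:5]>>COC(=O)[C@@H:1]1[N:9](C)[N:6](C)[N:8](C(C)=O)[CH2:5]1`

Taken from left to right as drawn, the one reaction is a 1,3-dipolar cycloaddition of an azimine to an alkene and so is the other.

The group on C1 is the single change between the two drawings: a methyl group in the methyl member, a methoxycarbonyl group in the methoxycarbonyl member. On the left-hand side of each stand two separate molecules. One is the azimine, a chain of three nitrogens: N8 carries an acetyl group and the negative formal charge, N6 carries a methyl group and the positive formal charge, and N9 carries a methyl group and is joined to N6 by a double bond. The other is the alkene, with C1 doubly bonded to the methylene carbon C5. On the right-hand side of each stands one molecule, a five-membered ring of three nitrogens and two carbons, with no formal charges. It has two bonds that the left-hand side lacks: N9-C1 forms and N8-C5 forms. Both double bonds are gone: N9-N6 drops to a single bond, and C1-C5 drops to a single bond. The changed group sits directly on C1 on both sides, on an atom whose bonds change: on the left-hand side at one end of the double bond, on the right-hand side on the ring carbon between N9 and C5.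

For both members the reaction energy is taken between the separate, relaxed molecules of the two sides, right-hand side less left-hand side; a difference of 1.0 kcal/mol or less is too close to call; above that, the lower reaction energy is the more negative or less positive one; the four numbers rest on the structures optimised at B3LYP-D3(BJ)/def2-SVP, on which the harmonic frequencies are computed at the same level; the reaction energies compared come from the single level B3LYP-D3(BJ)/def2-SVP, for the gas phase; in the free energies the temperature is 298.15 K and each molecule is an ideal gas at 1 atm; where two molecules become one, the free motion of two is traded for vibration in one, and the entropy so lost puts the reaction energy in free energy above the electronic one. In electronic energy, -44.9 kcal/mol is computed as the reaction energy of the methyl member, -48.0 kcal/mol as that of the methoxycarbonyl member, so that the methoxycarbonyl member lies 3.1 kcal/mol lower. The reaction energies in free energy are -25.7 kcal/mol (the methyl member) and -29.3 kcal/mol (the methoxycarbonyl member): the methoxycarbonyl member is lower in reaction energy by 3.6 kcal/mol. The difference, the methoxycarbonyl member's reaction energy less the methyl member's, is what a formal exchange would cost or give: the methoxycarbonyl member's reaction forwards together with the methyl member's backwards. From electronic energy to free energy, +19.2 kcal/mol is the shift of the methyl member's reaction energy and +18.7 kcal/mol that of the methoxycarbonyl member's; the difference was -3.1 kcal/mol and becomes -3.6 kcal/mol: a change of 0.5 kcal/mol. The count for this class covers 289 pairs built from 214 reactions: signs aside, the median is 19.2 kcal/mol for a reaction energy's shift and 0.6 kcal/mol for a difference's change, and 1.0 kcal/mol bounds the change in eight pairs out of ten; 224 pairs can be ranked in electronic energy, and in free energy the ranking is unchanged in 208, reversed in none and lost, as too close, in 16; that count includes this pair. For a pair of the class that was not counted, the difference in free energy can be put equal to the one in electronic energy, a rule that is off by 1.0 kcal/mol or less eight times out of ten; the lower member stays the lower in 208 of 224 pairs that can be ranked; single reaction energies are shifted at least twice as much, 19.2 kcal/mol against 0.6 kcal/mol in the median; the counts compare one setting with the other and give no verdict on the harmonic treatment. For this pair the rule is off by 0.5 kcal/mol, a miss within the 1.0 kcal/mol that covers eight pairs in ten; in electronic energy as in free energy, the lower reaction energy belongs to the methoxycarbonyl member.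

How often such an estimate holds was counted on some computed cases of the class; for further cases it may hold less often.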